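The nitrile oxide `[O-:4][N+:1]#[C:8]c1ccc(F)cc1` carries a para-fluorophenyl group on C8, and C8 is joined through N1 to O4, which bears the formal negative charge. The alkene `[CH2:5]=[CH:7]c1cccnc1` has two distinct ends: C7 bears a pyridine ring and one hydrogen, and C5 is a methylene end. Each molecule thus brings two reacting atoms, C8 and O4 on one side and C5 and C7 on the other, and two pairings are open.

The substituted carbon at carbon path is `Fc1ccc([C:8]#[N+:1][O-:4])cc1.c1cncc([CH:7]=[CH2:5])c1>>Fc1ccc([C:8]2=[N:1][O:4][CH2:5][C@H:7]2c2cccnc2)cc1`. Here C8-C7 forms, O4-C5 forms, and the product `Fc1ccc([C:8]2=[N:1][O:4][CH2:5][C@H:7]2c2cccnc2)cc1` has the pyridine ring on the carbon bonded to C8. The substituted carbon at oxygen path is `Fc1ccc([C:8]#[N+:1][O-:4])cc1.c1cncc([CH:7]=[CH2:5])c1>>Fc1ccc([C:8]2=[N:1][O:4][C@@H:7](c3cccnc3)[CH2:5]2)cc1`. Here C8-C5 forms, O4-C7 forms, and the product `Fc1ccc([C:8]2=[N:1][O:4][C@@H:7](c3cccnc3)[CH2:5]2)cc1` has the pyridine ring on the carbon bonded to O4, with the methylene between that carbon and C8. Both paths make one carbon-carbon and one carbon-oxygen bond, and they differ in which alkene end goes to which atom. The bond between C5 and C7 drops to a single bond and C8-N1 drops to a double bond in both. The reacting atoms form a ring of five atoms at the transition state of each path.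

The forecaster reasoned that the larger coefficient at C8 should meet the larger coefficient at the terminal C5 on the substituted carbon at oxygen path. It reasoned that the aryl group on C8 would stay clear of the pyridine ring on C7 there, and that the other path would bring the two rings onto the same forming bond. The forecaster thought that bonding to oxygen should stabilise partial positive character at C7. The forecaster expected that the substituted carbon at oxygen path would have the lower barrier.

The level is ωB97M-V/def2-TZVP//B3LYP-D3(BJ)/def2-SVP in the gas phase and the energies are given in electronic energy, unless something else is named; a barrier is counted from the separated molecules. On the two barriers, the blind forecast that the substituted carbon at oxygen path would have the lower barrier does not hold: the barrier in electronic energy above the separated molecules at ωB97M-V/def2-TZVP//B3LYP-D3(BJ)/def2-SVP in the gas phase on the substituted carbon at oxygen path, 12.2 kcal/mol, and that on the substituted carbon at carbon path, 11.7 kcal/mol, are about the same. As for the gap, the barrier in electronic energy above the separated molecules at ωB97M-V/def2-TZVP//B3LYP-D3(BJ)/def2-SVP in the gas phase of the substituted carbon at carbon path and that of the substituted carbon at oxygen path lie 0.5 kcal/mol apart, which counts as about the same. On these figures, the substituted carbon at carbon path and the substituted carbon at oxygen path lie too close to name a winner.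

The next question is what the two transition states look like. Bond orders are Wiberg bond orders in the IAO basis and charges are IAO charges, at B3LYP-D3(BJ)/def2-SVP. The transition state is early in both paths.

On the substituted carbon at carbon path the two new bonds are C8-C7 and O4-C5. In the optimised structure, C8-C7 stands at 31% of its change in bond order at the transition state of the substituted carbon at carbon path, and O4-C5 stands at 32% of its change in bond order. O4-C5 and C8-C7 are about equally far along at the transition state of the substituted carbon at carbon path.

The substituted carbon at oxygen path pairs the alkene ends the other way round. Here C8-C5 stands at 31% of its change in bond order at the transition state of the substituted carbon at oxygen path, and O4-C7 stands at 18% of its change in bond order.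

Turning to the atoms of the nitrile oxide, the two paths are about the same in the charge on C8 and the charge on O4, all at the transition state. The alkene ends are the atoms that trade partners between the paths. The substituted carbon at carbon path has C7 with a charge of -0.17 e at the transition state of the substituted carbon at carbon path and C5 with a charge of -0.22 e. The substituted carbon at oxygen path has C5 with a charge of -0.30 e at the transition state of the substituted carbon at oxygen path and C7 with a charge of -0.10 e.

Beyond the transition states lie the two isomeric products, and the reaction energy in electronic energy between the separate, relaxed molecules of the two sides at ωB97M-V/def2-TZVP//B3LYP-D3(BJ)/def2-SVP in the gas phase on the substituted carbon at oxygen path, -49.6 kcal/mol, and that on the substituted carbon at carbon path, -48.7 kcal/mol, are about the same. One last pair of barriers belongs to the geometries themselves: the barrier in electronic energy above the separated molecules at B3LYP-D3(BJ)/def2-SVP in the gas phase on the substituted carbon at oxygen path, 7.1 kcal/mol, is lower than that on the substituted carbon at carbon path, 8.4 kcal/mol.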